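First the drawings. The ethyl reaction is `CC[c:4]1o[cH:7][cH:5][cH:3]1.COC(OC)[CH:8]=[O:9]>>CC[C@:4]12O[C@H:7]([CH:5]=[CH:3]1)[O:9][C@@H:8]2C(OC)OC`. The chloro reaction is `Cl[c:4]1o[cH:7][cH:5][cH:3]1.COC(OC)[CH:8]=[O:9]>>COC(OC)[C@H:8]1[C@:4]2(Cl)O[C@@H:7]([CH:5]=[CH:3]2)[O:9]1`. I read the ethyl case. The furan ring carries its ethyl group on C4, right beside the ring oxygen. C7 stands on the other side of that oxygen and bears a hydrogen. The aldehyde supplies C8 and O9, and C8 also bears the dimethoxymethyl group. C4-C8 forms. C7-O9 forms. That makes two new bonds, one to each end of the carbonyl. C8-O9 drops to a single bond. C4-C3 drops to a single bond. C5-C7 drops to a single bond. C3-C5 rises to a double bond. Both transition states are endo, with the reacting atoms in a ring of six. In the chloro case, a chloro group replaces the ethyl group on C4. Nothing else is touched. The change sits directly on an atom that gains a bond. I commit to that as my starting point.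

What should the swap do? The forecaster reasoned that the barrier would hang on how nucleophilic the furan is at C4. It expected the ethyl group to make C4 a better nucleophile. The chloro group should pull electrons out of the ring more strongly than its lone pairs push them in. The forecaster concluded that the ethyl member would have the lower barrier and guessed at the size of the gap. Unless something else is named, barriers are counted from the separated molecules and given in electronic energy, in the gas phase, at ωB97M-V/def2-TZVP//B3LYP-D3(BJ)/def2-SVP. The blind forecast that the ethyl member would have the lower barrier holds: the barrier in electronic energy above the separated molecules at ωB97M-V/def2-TZVP//B3LYP-D3(BJ)/def2-SVP in the gas phase for the chloro member, 21.4 kcal/mol, is higher than that for the ethyl member, 19.9 kcal/mol. Concerning the size of the gap, the blind forecast of 2.0 kcal/mol for the gap by which the ethyl member would lie below the other, both barriers taken in electronic energy above the separated molecules at ωB97M-V/def2-TZVP//B3LYP-D3(BJ)/def2-SVP in the gas phase, came out 0.5 kcal/mol too large, which counts as a hit. In the calculation itself, the barrier in electronic energy above the separated molecules at ωB97M-V/def2-TZVP//B3LYP-D3(BJ)/def2-SVP in the gas phase of the chloro member lies 1.5 kcal/mol above that of the ethyl member.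

Now I open up each transition state. By bond order is meant the Wiberg bond order in the IAO basis, by charge the IAO charge, at B3LYP-D3(BJ)/def2-SVP. Where does each one stand on its path? The transition state is central in both members. The group stands on C4. The next bond to ask about is C4-C8. I look at the ethyl member: C4-C8 is further along than C7-O9 at the transition state of the ethyl member. Now I put the two members side by side. The two members are about the same in the mean share of their change in bond order that the two forming bonds have made, the charge on C7, the charge on C8, the charge on O9 and the synchronicity, all at the transition state. Next I read C4 itself: the charge on C4 at the transition state of the ethyl member, 0.18 e, is more positive than that at the transition state of the chloro member, 0.14 e. Where does the step end? The reaction energy in electronic energy between the separate, relaxed molecules of the two sides at ωB97M-V/def2-TZVP//B3LYP-D3(BJ)/def2-SVP in the gas phase for the ethyl member, -3.1 kcal/mol, and that for the chloro member, -2.2 kcal/mol, are about the same. One more look at the two barriers: the barrier in electronic energy above the separated molecules at B3LYP-D3(BJ)/def2-SVP in the gas phase for the chloro member, 19.8 kcal/mol, is higher than that for the ethyl member, 18.2 kcal/mol.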